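Groups at the reacting atoms, straight off the drawing: `CC([C:2](N)=[O:3])[C:7](O)([OH:6])[CH2:5]C>>CC([C:2](N)([OH:3])[CH2:5]C)[C:7](O)=[O:6]`. The steps of one class all share one pattern of changing bonds between the same elements; in this step a carbon-carbon bond forms, a hydrogen-oxygen bond forms, a carbon-carbon bond breaks, a hydrogen-oxygen bond breaks, a carbon-oxygen single bond becomes a double bond and a carbon-oxygen double bond becomes a single bond; the members are steps that start from one molecule, taken from two public data sets and computed anew. For the class it counts which bonds change and which of them share an atom, nothing else in the molecule; no member has more than 10 non-hydrogen atoms.

Reactant first, for my own reference. It is one open-chain molecule with no ring in the drawing. C2 is the carbonyl carbon of a primary amide: it carries the amino group and is double-bonded to O3. Its third neighbour is an unlabelled methine carbon that also bears a methyl group. That methine carbon is bonded to C7 as well, so the two reacting carbons are linked through one atom. C7 is a geminal diol carbon. It carries two hydroxyl groups, one of them O6-H6, and it is bonded to C5. C5 is the methylene end of an ethyl group.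

Now the changes at those atoms. C7-C5 breaks and C5-C2 forms, so the ethyl group ends up on C2. On the hydrogen side, O6-H6 breaks and O3-H6 forms. C7-O6 rises to a double bond, and C2-O3 drops to a single bond. At the saddle point, C2, O3, H6, O6, C7 and C5 form a ring of six atoms.

What is new in the product: C7 is now a carboxylic acid carbon, with its double bond to O6 and one hydroxyl group. C2 now has four single bonds, to the amino group, the hydroxyl oxygen O3, C5 and the methine carbon.

The two barriers told here count from the minimum at the reactant end of the path; in this class one molecule passes through the saddle point; all at B3LYP-D3(BJ)/def2-SVP in the gas phase, the geometries and harmonic frequencies too. At absolute zero the vibrations still hold energy, the zero-point energy; its change up to the saddle point corrects the electronic barrier. This step's barrier is 61.9 kcal/mol in electronic energy and 59.1 kcal/mol with zero-point energy: a correction of -2.8 kcal/mol. 162 steps of the class are counted: their median correction is -3.3 kcal/mol, and four of five run from -4.6 kcal/mol to -2.2 kcal/mol; this step's correction lies inside that range. With only the electronic barrier of a further step in hand: take off 3.3 kcal/mol, keep 1.3 kcal/mol as margin; at least four of five counted steps lay inside. 61.9 kcal/mol less 3.3 kcal/mol leaves 58.6 kcal/mol; computed: 59.1 kcal/mol; the gap, 0.5 kcal/mol, lies inside the margin.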